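In `F[C:3]([CH:7]=[CH2:5])=[CH2:4].Fc1c(F)c(F)c(C[CH:2]=[O:8])c(F)c1F>>Fc1c(F)c(F)c(C[C@@H:2]2[CH2:4][C:3](F)=[CH:7][CH2:5][O:8]2)c(F)c1F` two bonds have to be made, C4-C2 and C5-O8. None of the drawn links is cut outright: C2-O8 drops to a single bond, C4-C3 drops to a single bond, C7-C5 drops to a single bond, and C3-C7 rises to a double bond. The step drawn here, read from left to right, is a hetero-Diels-Alder reaction of a diene with a heterodienophile.

What has to be known before any barrier can be trusted as a number? First, where the structures come from. The saddle point and the minima on both sides were optimised at B3LYP-D3(BJ)/def2-SVP, and every other level here is a single point on those geometries. The transition state is endo, and at it the reacting atoms form a ring of six atoms.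

Two questions stay open. How much does the barrier shift when the energy is taken at another level on these same geometries? And what height does each level then give? The level is B3LYP-D3(BJ)/def2-SVP in the gas phase, the energies are given in electronic energy and a barrier is counted from the separated molecules, unless something else is named.

Start with the level that opens on the same name as the geometry's own: going from B3LYP-D3(BJ)/def2-SVP to B3LYP/6-31G(d)//B3LYP-D3(BJ)/def2-SVP, in electronic energy in the gas phase, raises the barrier, counted from the separated molecules, by 7.0 kcal/mol. Is that shift a fixed quantity, whatever the level? Two levels that share one functional name come in turn. For the first of them, going from B3LYP-D3(BJ)/def2-SVP to PBE0-D3(BJ)/def2-SVP//B3LYP-D3(BJ)/def2-SVP, in electronic energy in the gas phase, lowers the barrier, counted from the separated molecules, by 1.9 kcal/mol. For the second, which carries a different basis set, going from B3LYP-D3(BJ)/def2-SVP to PBE0-D3(BJ)/def2-TZVP//B3LYP-D3(BJ)/def2-SVP, in electronic energy in the gas phase, moves the barrier, counted from the separated molecules, by 0.8 kcal/mol: the two values count as about the same. Two levels with names of their own remain, and each has to be asked separately. Taking the next single point, going from B3LYP-D3(BJ)/def2-SVP to M06-2X/6-311+G(d,p)//B3LYP-D3(BJ)/def2-SVP, in electronic energy in the gas phase, raises the barrier, counted from the separated molecules, by 4.5 kcal/mol. For the remaining one, going from B3LYP-D3(BJ)/def2-SVP to ωB97X-D/6-311+G(d,p)//B3LYP-D3(BJ)/def2-SVP, in electronic energy in the gas phase, raises the barrier, counted from the separated molecules, by 5.1 kcal/mol.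

A shift is a difference, and a difference leaves the height open. What height belongs to each level, taken in the same order? The starting value is a 17.8 kcal/mol barrier above the separated molecules, in electronic energy at B3LYP-D3(BJ)/def2-SVP in the gas phase. The first single point yields a 24.8 kcal/mol barrier above the separated molecules, in electronic energy at B3LYP/6-31G(d)//B3LYP-D3(BJ)/def2-SVP in the gas phase. The next level in the order brings a 15.9 kcal/mol barrier above the separated molecules, in electronic energy at PBE0-D3(BJ)/def2-SVP//B3LYP-D3(BJ)/def2-SVP in the gas phase. Its partner with the other basis set brings an 18.6 kcal/mol barrier above the separated molecules, in electronic energy at PBE0-D3(BJ)/def2-TZVP//B3LYP-D3(BJ)/def2-SVP in the gas phase. Then stands a 22.3 kcal/mol barrier above the separated molecules, in electronic energy at M06-2X/6-311+G(d,p)//B3LYP-D3(BJ)/def2-SVP in the gas phase. The order closes with a 22.9 kcal/mol barrier above the separated molecules, in electronic energy at ωB97X-D/6-311+G(d,p)//B3LYP-D3(BJ)/def2-SVP in the gas phase.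

And the whole step, from one side to the other: what energy separates the two sides at each level? The geometry's own level has a reaction energy of -28.1 kcal/mol between the separate, relaxed molecules of the two sides, in electronic energy at B3LYP-D3(BJ)/def2-SVP in the gas phase. The first single point has a reaction energy of -22.1 kcal/mol between the separate, relaxed molecules of the two sides, in electronic energy at B3LYP/6-31G(d)//B3LYP-D3(BJ)/def2-SVP in the gas phase. Then come a reaction energy of -36.7 kcal/mol between the separate, relaxed molecules of the two sides, in electronic energy at PBE0-D3(BJ)/def2-SVP//B3LYP-D3(BJ)/def2-SVP in the gas phase and a reaction energy of -31.9 kcal/mol between the separate, relaxed molecules of the two sides, in electronic energy at PBE0-D3(BJ)/def2-TZVP//B3LYP-D3(BJ)/def2-SVP in the gas phase. For the two remaining levels the calculation has a reaction energy of -30.0 kcal/mol between the separate, relaxed molecules of the two sides, in electronic energy at M06-2X/6-311+G(d,p)//B3LYP-D3(BJ)/def2-SVP in the gas phase and a reaction energy of -28.8 kcal/mol between the separate, relaxed molecules of the two sides, in electronic energy at ωB97X-D/6-311+G(d,p)//B3LYP-D3(BJ)/def2-SVP in the gas phase.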